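Bonds to make and break, with every reacting atom labelled: `[H]/N=C(N)\[C:8](=N/[H])[C:9](=[O:1])[NH:7]N>>[O+:1]#[C-:9].[H]/N=C(N)\[C:8](=N/[H])[NH:7]N`. This step is classed by the bonds that change in it: a carbon-nitrogen bond forms, a carbon-carbon bond breaks, a carbon-nitrogen bond breaks and a carbon-oxygen double bond becomes a triple bond; the other members are steps that start from one molecule, taken from a public data set and computed anew, that share this pattern. For the class it counts which bonds change and which of them share an atom, nothing else in the molecule; no member has more than 10 non-hydrogen atoms. N7-C8 has to form, C9-C8 and N7-C9 have to break, and C9-O1 rises to a triple bond. The reactant is one open-chain molecule, a hydrazide. C9 is its carbonyl carbon, double-bonded to O1 and single-bonded to C8 on one side and to N7 on the other. N7 carries one hydrogen and a terminal amino nitrogen, so it is the inner nitrogen of the hydrazide end. C8 carries a double bond to an imine nitrogen with one hydrogen, and its remaining single bond goes to an amidine carbon, which bears a second imine nitrogen and an amino group. C9 stands between the two atoms that have to become bonded, and it is their only link along the chain. At the saddle point three of the four labelled atoms form a ring, and the other labelled atom lies outside it. Two molecules come out of the one. One is carbon monoxide, made of C9 and O1 alone, drawn with a formal plus on O1 and a formal minus on C9. In the other, N7 is bonded directly to C8, and C9 is gone from between them. B3LYP-D3(BJ)/def2-SVP for energies, geometries and harmonic frequencies alike, an ideal gas at 298.15 K and 1 atm; in this class one molecule passes through the saddle point, and barriers count from the minimum at the reactant end of the path. Three terms lead from the electronic barrier to the free energy of activation: zero-point energy, thermal enthalpy, and minus the temperature times the entropy, each as a change. In electronic energy the barrier is 83.7 kcal/mol, in free energy 79.9 kcal/mol: this step's correction comes to -3.8 kcal/mol. One molecule keeps its translation and nearly all its rotation: the entropy term alone comes to -0.2 kcal/mol. Over 61 counted steps of the class: a median correction of -2.4 kcal/mol, -3.4 kcal/mol to -1.4 kcal/mol for four in five; this step's correction lies under that range. Taking 2.4 kcal/mol off the electronic barrier of each of these steps gave the one in free energy to within 1.0 kcal/mol in at least four cases in five: the margin to keep. On this step the rule predicts 81.3 kcal/mol, the calculation finds 79.9 kcal/mol, 1.4 kcal/mol away, outside the margin.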